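Let us start with what the drawing tells us. The reactant `N#C[C@@H:5]1[CH:6]=[CH:9][CH:7]=[CH:2]C1` is a six-membered carbon ring that holds a conjugated diene, C6, C9, C7 and C2, and two saturated ring positions. One of these is C5, which carries the cyano group and the hydrogen H5; the other is a methylene group that joins C5 to C2. C5 is thus bonded to the diene end C6 directly, and it is linked to the other diene end, C2, through that methylene group.

In the product `N#C[C:5]1=[CH:6][CH:9]=[CH:7][CH2:2]C1` the hydrogen sits on C2. We write the step with its labels: `N#C[C@H:5]1C[CH:2]=[CH:7][CH:9]=[CH:6]1>>N#C[C:5]1=[CH:6][CH:9]=[CH:7][CH2:2]C1`. H5-C5 breaks and H5-C2 forms. Along the carbon chain, C5-C6 rises to a double bond, C6-C9 drops to a single bond, C9-C7 rises to a double bond, and C7-C2 drops to a single bond. The diene now runs over C5, C6, C9 and C7, and the cyano group stands on one of its ends. It is one hydrogen passed from one end of a five-carbon chain to the other, within a ring.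

What we want to know is this: how high is the saddle point of this transfer, and how far does the number depend on the level at which we evaluate it? Before any energy goes on the board we fix our convention: the level is B3LYP-D3(BJ)/def2-SVP in the gas phase and the energies are given in electronic energy, unless something else is named; a barrier is counted from the reactant at its lowest located minimum. The saddle point and the minima on both sides are optimised there, and the other two levels are single points on those structures.

We take the shifts before the barriers, one level after the other. For the saddle point of this hydrogen transfer, in electronic energy in the gas phase, the change from B3LYP-D3(BJ)/def2-SVP to M06-2X/def2-TZVP//B3LYP-D3(BJ)/def2-SVP raises the barrier, counted from the reactant at its lowest located minimum, by 3.0 kcal/mol. Turning to the remaining level, in electronic energy in the gas phase, the change from B3LYP-D3(BJ)/def2-SVP to PBE0-D3(BJ)/def2-SVP//B3LYP-D3(BJ)/def2-SVP lowers the barrier, counted from the reactant at its lowest located minimum, by 1.8 kcal/mol.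

Now the barriers themselves, in the same order of levels. For H5 on its way from C5 to C2, on the geometries optimised at B3LYP-D3(BJ)/def2-SVP, the saddle point's and those of the minima on both sides, the barrier in electronic energy above the reactant at its lowest located minimum in the gas phase comes to 38.9 kcal/mol at B3LYP-D3(BJ)/def2-SVP, 41.9 kcal/mol at M06-2X/def2-TZVP and 37.1 kcal/mol at PBE0-D3(BJ)/def2-SVP.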